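`Clc1ccc([C:3]#[N+:5][S-:4])cc1.c1coc([C:9]#[CH:8])c1`

Start with what sits on the reacting atoms: C3 carries the para-chlorophenyl ring and C9 carries the furan ring, attached through the furan carbon next to oxygen: `Clc1ccc([C:3]#[N+:5][S-:4])cc1.c1coc([C:9]#[CH:8])c1>>Clc1ccc(-[c:3]2[n:5][s:4][c:9](-c3ccco3)[cH:8]2)cc1`.

Take the left side piece by piece. The first partner, `[S-:4][N+:5]#[C:3]c1ccc(Cl)cc1`, is a nitrile sulfide. Its chain runs from the aryl carbon to C3, then N5, then S4, with C3-N5 drawn as a triple bond, a formal plus on N5 and a formal minus on S4. The end atoms of the three-atom unit are C3 and S4, and these are the two that take up new bonds. N5, in the middle, gets none.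

The second partner, `[CH:8]#[C:9]c1ccco1`, is a terminal alkyne. C8 holds the one hydrogen, C9 holds the furan ring, and C8-C9 is a triple bond.

The product `Clc1ccc(-[c:3]2[cH:8][c:9](-c3ccco3)[s:4][n:5]2)cc1` tells which end meets which. C3-C8 forms and S4-C9 forms, so the carbon with the chlorophenyl ring is bonded to the carbon with the hydrogen, and sulfur is bonded to the carbon with the furan ring. Two bonds form and none breaks. Walk round the product ring: C3, N5, S4, C9, C8, and back to C3. That makes five ring atoms, an isothiazole, and the nitrogen-sulfur bond of the first partner is still there inside it. C3 and C9 are not neighbours in this ring: C8 stands between them, so the two aryl groups are separated by the one ring carbon that bears hydrogen. N5 and S4 carry no substituent. The formal charges are gone as well, and the ring is drawn neutral. Every atom of both partners appears in the product, and neither the furan ring nor the chlorophenyl ring has a bond that changes.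

No structure was relaxed in a solvent: each number there rests on single points at the gas-phase geometries and is set against the gas phase; energies are electronic, at B3LYP-D3(BJ)/def2-SVP, the barrier counted from the complex of the two partners; 0.5 kcal/mol or less counts as about the same.

The calculation gives the ring closure a barrier of 15.7 kcal/mol in the gas phase.

In acetonitrile the conductor-like model leaves the barrier unchanged to the tenth of a kcal/mol and SMD lowers it by 0.2 kcal/mol: both count as about the same as in the gas phase.

In toluene the conductor-like model raises the barrier by 0.1 kcal/mol and SMD leaves it unchanged to the tenth of a kcal/mol: both count as about the same as in the gas phase.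

Acetonitrile and toluene leave the barrier about where the other does, 0.1 kcal/mol apart, both in the conductor-like model.

Charges are IAO charges.

The labelled atoms are C3, N5 and S4 of the nitrile sulfide chain and C8 and C9 of the alkyne: C3-C8 and S4-C9 form, and C3-N5 and C8-C9, triple bonds as drawn in the partners, stand as ring bonds in the product.

The labelled atoms bear about as much charge, whatever its sign, at the transition state as at the reactant end of the path.

Take 100 steps computed alike whose labelled atoms bear about as much charge, signs aside, at the transition state: acetonitrile in the conductor-like model lowers the barrier in 46 of them, leaves it about the same in 36 and raises it in 18; this step is among the 36 with about the same barrier; in SMD acetonitrile leaves this step's barrier about the same.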